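Which bonds have to be made and broken in `CC(=O)c1cccc([C:4]#[N+:3][S-:5])c1.C[CH:6]=[CH2:1]>>CC(=O)c1cccc([C:4]2=[N:3][S:5][C@H:6](C)[CH2:1]2)c1`? C4-C1 and S5-C6 form, and no bond breaks outright. C1-C6 drops to a single bond. C4-N3 is drawn as a triple bond on the reactant side and as a double bond on the product side. All four changes belong to the same step.

What are the two partners? One is a benzene ring with two substituents in a meta relationship: an acetyl group and a nitrile sulfide, the chain of C4, N3 and S5, attached through C4. As drawn, N3 bears a formal positive charge and S5 a formal negative charge. The other partner is propene, whose double bond joins C1, the methylene end, to C6, the carbon that bears the methyl group.

Which ends of the two partners meet? C4 bonds to the methylene end C1, and S5 bonds to C6. The sulfur therefore stands on the carbon that carries the methyl group, and the methylene group stands next to the carbon that came from the nitrile sulfide.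

What does the product look like? It holds a five-membered ring, made of C4, N3, S5, C6 and C1 in that order around the ring. C4 keeps the benzene ring as its substituent, and N3 and S5 bear no formal charge. C6 is a stereocentre, drawn with one configuration. The acetyl group takes no part in any bond change as drawn.

How high is the barrier to this ring closure? Each number in a solvent rests on single points at the gas-phase geometries, in electronic energy at B3LYP-D3(BJ)/def2-SVP, and is set against the gas phase; the barrier is counted from the complex of the two partners; up to 0.5 kcal/mol counts as about the same. The calculation gives this cycloaddition a barrier of 11.0 kcal/mol in the gas phase.

With the conductor-like model, acetonitrile raises the barrier by 0.8 kcal/mol; toluene raises it by 0.4 kcal/mol: the second counts as about the same as in the gas phase. With SMD, acetonitrile raises the barrier by 0.8 kcal/mol; toluene raises it by 0.6 kcal/mol. Which of the two continuum models is used, the conductor-like one or SMD, moves the barrier by no more than 0.5 kcal/mol for either solvent.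

Charges are IAO charges. The labelled atoms are, as drawn, the nitrile carbon C4, its nitrogen N3, the terminal sulfur S5 and the two alkene carbons C1 and C6 of propene; at them C4-C1 and S5-C6 form, C1-C6 drops to a single bond, and C4-N3 is drawn triple in the nitrile sulfide and double in the product. Signs aside, the labelled atoms bear about as much charge at the transition state as at the reactant end of the path. Of every 100 steps computed alike whose labelled atoms bear about as much charge, signs aside, at the transition state, acetonitrile in the conductor-like model lowers the barrier in 48, leaves it about the same in 35 and raises it in 17: this step is one of the 17 with the higher barrier; in SMD acetonitrile raises this step's barrier.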